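The forecaster thought at once of a four-membered ring coming apart into two unsaturated fragments. What do the structures themselves say? The reactant `N[CH:3]1[NH:4][C:8](=O)[CH2:5]1` is a ring of four atoms, C3, N4, C8 and C5. C3 carries an amino group, and C8 carries the carbonyl oxygen. In the products `[H]/[N:4]=[CH:3]/N` and `O=[C:8]=[CH2:5]` the ring is gone: C3-C5 breaks and N4-C8 breaks. C3-N4 rises to a double bond, and C5-C8 rises to a double bond.

Which of the two breaking bonds would be the more stretched at the saddle point? The forecaster reasoned that the amino group on C3 could feed its lone pair toward C3 as C3-C5 lengthens. It reasoned that N4 would meanwhile keep a partly intact bond to C8. C3-C5 was therefore expected to be greatly elongated, while N4-C8 was expected to be stretched only somewhat from its amide value. How high would the climb be? The forecaster argued that the amino group's donation should ease the opening, and it argued that the loss of two bonds, one of them a strong amide bond, should keep the cost up. Where on the path would the saddle point lie? The forecaster judged that one bond mostly gone and one only partly gone should give a central transition state.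

What has to be known to begin with is the geometry. At the start the calculation gives a C3-C5 distance of 1.57 Å at the reactant end of the path and an N4-C8 distance of 1.37 Å. At the saddle point it gives 2.61 Å for C3-C5 and 1.63 Å for N4-C8 at the transition state. Lengths alone leave open how much bonding is left. A definition is needed here: by bond order is meant the Wiberg bond order in the IAO basis, by charge the IAO charge, at B3LYP-D3(BJ)/def2-SVP. With that settled, the calculation finds that the bond order of N4-C8 at the transition state, 0.69, is larger than that of C3-C5, 0.20. How far along is each bond? The calculation finds that C3-C5 has covered 79% of the way to its product bond order at the transition state, and that N4-C8 has covered 43% of the way to its product bond order. Where does the charge go? The calculation gives C5 with a charge of -0.34 e at the reactant end of the path and then C5 with a charge of -0.51 e at the transition state. On the course of the path, along the path the bonds change in one stage, and along the path C3-C5 changes before N4-C8.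

Now the energy, which needs its convention: what follows is electronic energy at ωB97M-V/def2-TZVP on geometries from B3LYP-D3(BJ)/def2-SVP in the gas phase wherever nothing else is named, with each barrier counted from the minimum at the reactant end of the path. The calculation gives a barrier of 50.1 kcal/mol in electronic energy above the minimum at the reactant end of the path at ωB97M-V/def2-TZVP//B3LYP-D3(BJ)/def2-SVP in the gas phase. For the whole step it gives a reaction energy of 20.4 kcal/mol in electronic energy between the minima at the two ends of the path at ωB97M-V/def2-TZVP//B3LYP-D3(BJ)/def2-SVP in the gas phase.

What became of each guess? On the carbon-carbon distance, the blind forecast of 2.25 Å for C3-C5 at the transition state came out 0.36 Å too short. On the amide bond, the forecast of 1.62 Å for N4-C8 came out 0.01 Å too short, which counts as a hit. On the height, the blind forecast of 38.0 kcal/mol for the barrier in electronic energy above the minimum at the reactant end of the path at ωB97M-V/def2-TZVP//B3LYP-D3(BJ)/def2-SVP in the gas phase came out 12.1 kcal/mol too low. On the place of the saddle point, the blind forecast that the transition state would be central does not hold: this is a late transition state.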